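`C[C:8](C#N)=[N+:1]=[N-:7].CS(=O)(=O)[C:4]#[N:3]`

The diazo carbon C8 of `C[C:8](C#N)=[N+:1]=[N-:7]` carries a methyl group and a cyano group and is bonded to N1, which in turn is bonded to the terminal nitrogen N7. The partner `CS(=O)(=O)[C:4]#[N:3]` has a methylsulfonyl group on the nitrile carbon C4, and N3 is its terminal atom. The product drawn is `CS(=O)(=O)[C:4]1=[N:3][N:7]=[N:1][C@:8]1(C)C#N`. Its ring holds five atoms: C4, N3, N7, N1 and C8. Two bonds form, C8-C4 and N7-N3, while C8-N1 drops to a single bond and C4-N3 drops from a triple to a double bond. The step drawn here, read from left to right, is a 1,3-dipolar cycloaddition of a diazo compound to a nitrile.

How high is the barrier of this step? To which kind of energy does a given number belong, and from which zero is it counted? The level is ωB97M-V/def2-TZVP//B3LYP-D3(BJ)/def2-SVP in the gas phase and the energies are given in electronic energy, unless something else is named; a barrier is counted from the separated molecules. The step faces a barrier in electronic energy above the separated molecules at ωB97M-V/def2-TZVP//B3LYP-D3(BJ)/def2-SVP in the gas phase that comes to 11.5 kcal/mol.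

Bare electronic energy is only the opening entry among the kinds of energy. Zero-point energy is the next term to include. The step then shows a barrier in electronic energy with zero-point energy above the separated molecules at ωB97M-V/def2-TZVP//B3LYP-D3(BJ)/def2-SVP in the gas phase that comes to 12.5 kcal/mol. Going from electronic energy to electronic energy with zero-point energy at B3LYP-D3(BJ)/def2-SVP in the gas phase moves the barrier, counted from the separated molecules, by 1.0 kcal/mol, which counts as about the same. The enthalpy of activation is the enthalpy of the saddle point minus the enthalpy of the starting molecules. For this kind of energy, the calculation places a barrier in enthalpy above the separated molecules at ωB97M-V/def2-TZVP//B3LYP-D3(BJ)/def2-SVP in the gas phase that comes to 11.8 kcal/mol. Going from electronic energy to enthalpy at B3LYP-D3(BJ)/def2-SVP in the gas phase moves the barrier, counted from the separated molecules, by 0.3 kcal/mol, which counts as about the same.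

Free energy comes next, beginning with its harmonic form. That treatment yields a barrier in free energy (harmonic, 1 atm) above the separated molecules at ωB97M-V/def2-TZVP//B3LYP-D3(BJ)/def2-SVP in the gas phase that comes to 26.1 kcal/mol. Going from electronic energy to free energy (harmonic, 1 atm) at B3LYP-D3(BJ)/def2-SVP in the gas phase raises the barrier, counted from the separated molecules, by 14.6 kcal/mol. The treatment of low modes is a further setting. Low modes after Grimme give a barrier in free energy (low modes after Grimme, 1 atm) above the separated molecules at ωB97M-V/def2-TZVP//B3LYP-D3(BJ)/def2-SVP in the gas phase that comes to 26.5 kcal/mol. Going from electronic energy to free energy (low modes after Grimme, 1 atm) at B3LYP-D3(BJ)/def2-SVP in the gas phase raises the barrier, counted from the separated molecules, by 15.0 kcal/mol. The standard state is the remaining setting. The change of standard state brings a barrier in free energy (harmonic, 1 M) above the separated molecules at ωB97M-V/def2-TZVP//B3LYP-D3(BJ)/def2-SVP in the gas phase that comes to 24.2 kcal/mol. With low modes after Grimme, the same change brings a barrier in free energy (low modes after Grimme, 1 M) above the separated molecules at ωB97M-V/def2-TZVP//B3LYP-D3(BJ)/def2-SVP in the gas phase that comes to 24.6 kcal/mol.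

Every number so far has used the separated molecules as its zero. The two partners also form a complex at the reactant end of the path, and the count can begin at that minimum instead. What does the barrier become from there? The calculation shows a barrier in electronic energy above the complex of the two partners at ωB97M-V/def2-TZVP//B3LYP-D3(BJ)/def2-SVP in the gas phase that comes to 16.6 kcal/mol. The free energy from this zero appears as a barrier in free energy (harmonic, 1 atm) above the complex of the two partners at ωB97M-V/def2-TZVP//B3LYP-D3(BJ)/def2-SVP in the gas phase that comes to 19.5 kcal/mol. With low modes after Grimme, the step has a barrier in free energy (low modes after Grimme, 1 atm) above the complex of the two partners at ωB97M-V/def2-TZVP//B3LYP-D3(BJ)/def2-SVP in the gas phase that comes to 18.4 kcal/mol. The two zeros can also be set side by side. Counted from the complex of the two partners the barrier in electronic energy at B3LYP-D3(BJ)/def2-SVP in the gas phase is 8.8 kcal/mol higher than counted from the separated molecules. Keep basis-set superposition in mind: with a double-zeta basis, partners that sit close use each other's basis functions, so the complex and the saddle point both come out a few kcal/mol too low relative to the separated molecules.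

One question remains: where does the step lead once the ring has closed? The path shows a reaction energy in electronic energy between the minima at the two ends of the path at B3LYP-D3(BJ)/def2-SVP in the gas phase that comes to -5.2 kcal/mol. The step has a reaction energy in electronic energy between the minima at the two ends of the path at ωB97M-V/def2-TZVP//B3LYP-D3(BJ)/def2-SVP in the gas phase that comes to -11.1 kcal/mol.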